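`O=[C:5]1[CH2:3][C@:1](c2ccccc2)(c2ccoc2)[O:8]1`

Study notes on one step, straight from the drawing. On the left side C1 carries a phenyl ring and a furan ring, the furan attached through a ring carbon that has no bond to the furan oxygen. C1 has no hydrogen, and the drawing marks it as a stereocentre. Next to it, C3 is a methylene with two hydrogens. C5 carries a carbonyl oxygen that has no label, and O8 is the ring oxygen. The step as drawn: `O=[C:5]1[CH2:3][C@:1](c2ccccc2)(c2ccoc2)[O:8]1>>O=[C:5]=[O:8].c1ccc([C:1](c2ccoc2)=[CH2:3])cc1`. The step drawn here, read from left to right, is a loss of carbon dioxide from a beta-lactone ([2+2] cycloreversion to an alkene).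

The reactant, `O=[C:5]1[CH2:3][C@:1](c2ccccc2)(c2ccoc2)[O:8]1`, has a four-membered ring of three carbons and one oxygen. In that ring C1 is bonded to C3 and to O8, while C5, the ester carbon of the lactone, is bonded to C3 and to O8. The first product, `O=[C:5]=[O:8]`, is carbon dioxide: C5 with O8 on one side and the former carbonyl oxygen on the other. The second product, `[CH2:3]=[C:1](c1ccccc1)c1ccoc1`, is the alkene, with a terminal methylene at C3 double-bonded to C1, and it has no stereocentre. Two bonds break, C3-C5 and C1-O8, and these are opposite edges of the ring. C1-C3 rises to a double bond. O8-C5 rises to a double bond as well. Both double bonds stand on pairs of atoms already joined in the ring, and no pair of atoms that was apart on the left is bonded on the right. Every species is drawn neutral.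

A reaction energy is the difference between the separate, relaxed molecules of the two sides; the geometries come from B3LYP-D3(BJ)/def2-SVP and stay the same at both levels; electronic energies in the gas phase are used throughout. This step's reaction energy reads -11.8 kcal/mol at B3LYP-D3(BJ)/def2-SVP and -9.7 kcal/mol at ωB97M-V/def2-TZVP; that is a shift of +2.1 kcal/mol. In this class, with 172 steps counted, the median shift is +1.2 kcal/mol, with eight of ten between +0.3 kcal/mol and +1.7 kcal/mol; this step is among those counted and lies over that span. For a further step of this class, the estimate of the reaction energy at ωB97M-V/def2-TZVP is the value at B3LYP-D3(BJ)/def2-SVP plus 1.2 kcal/mol, allowing 0.9 kcal/mol, as far as that span reaches from the median; such a margin covers the move from one level to the other and says nothing of the error left at the second. Worked on this step, -11.8 kcal/mol plus 1.2 kcal/mol makes -10.6 kcal/mol, against -9.7 kcal/mol at ωB97M-V/def2-TZVP; 0.9 kcal/mol apart, inside the margin; since the margin is the span's longer side, a step beyond the end nearer the median can still lie inside it.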